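`C[N:7]1N[C:2](=O)[C@H:3](C)[C@@H:5]1O`

Four atoms make up the ring in which the bonds change: C2, C3, C5 and N7. In the reactant `C[N:7]1N[C:2](=O)[C@H:3](C)[C@@H:5]1O` they sit in a five-membered ring, closed by the nitrogen that bears a hydrogen and lies between N7 and C2. C2 is a carbonyl carbon, C3 bears a methyl group, C5 bears a hydroxyl group, and N7 bears a methyl group. The products are `C/[CH:3]=[CH:5]\O` and `C[N:7]1N[C:2]1=O`.

What has to change? C3-C2 breaks and C5-N7 breaks, which cuts the two-carbon unit out of the ring. N7-C2 forms, so the second product holds a three-membered ring. C5-C3 rises to a double bond in the enol. That much can be read from the drawings. What they leave open is how the three forming and breaking bonds stand at the saddle point, and what the step costs.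

The energies are electronic energies at B3LYP-D3/TZVP in the gas phase, each side as the set optimised it, each molecule on its own: the energies and the saddle point come from the RGD1 data set, which assigned the saddle point to this reaction with a trained classifier and reports no path followed from it at a DFT level. Ours are the bond orders (Wiberg, IAO basis) and the IAO charges, at B3LYP-D3(BJ)/def2-SVP on the set's geometries.

How long are the three bonds at the saddle point? The optimised structure has 1.54 Å for N7-C2 and 1.75 Å for C3-C2 and 2.25 Å for C5-N7 at the transition state. Lengths of unlike bonds are hard to set against each other, so what do the bond orders say about the two breaking bonds? Here the bond order of C5-N7 at the transition state, 0.22, is smaller than that of C3-C2, 0.61. And the new bond? The calculation finds N7-C2 with a bond order of 0.74 at the transition state.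

A bond order alone does not tell how much of a change has been made. What share does each bond show? For the carbon-carbon cleavage, C3-C2 has made 35% of its change in bond order. For the other two, N7-C2 has made 73% of its change in bond order, and C5-N7 has made 78% of its change in bond order. Two comparisons can be stated: at the transition state, C3-C2 is less advanced than N7-C2, and at the transition state, C3-C2 is less advanced than C5-N7. Has the remaining carbon-carbon bond responded? The analysis shows C5-C3 with a bond order of 1.23 at the transition state.

Which side does the saddle point look like? By the shares, on average the three forming and breaking bonds stand at 62% of their change in bond order, and the transition state is late.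

Only now the energies. How high is the climb? The computed result is a barrier of 85.9 kcal/mol above the reactant. How do the two sides compare? The step has a reaction energy that comes to 56.8 kcal/mol. What does the way back cost? It has a reverse barrier above the separate products that comes to 29.1 kcal/mol.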